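In `C=C[C:8](=O)[CH2:5][CH:6](C)C>>C[C:6](C)=[CH2:5].C=C[CH:8]=O`, the reacting atoms lie along one chain of the ketone: the carbonyl carbon C8 bears the oxygen and a vinyl group, its neighbour C5 is a methylene, and C6, joined to C5, is a tertiary carbon bearing two methyl groups and H6. The class of this step gathers steps that start from one molecule, drawn from two public data sets and recomputed alike, in each of which, as here, a carbon-hydrogen bond forms, a carbon-carbon bond breaks, a carbon-hydrogen bond breaks and a carbon-carbon single bond becomes a double bond. For the class it counts which bonds change and which of them share an atom, nothing else in the molecule; no member has more than 10 non-hydrogen atoms.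

What links the two ends of this chain? C5 alone stands between C6 and C8, and C6 and C8 share no bond.

Where does H6 end up? The C6-H6 bond breaks and the C8-H6 bond forms: the hydrogen passes from the tertiary carbon to the carbonyl carbon.

Which bond of the chain is lost? C5-C8, the bond between the methylene and the carbonyl carbon, breaks, and the one molecule parts into two.

What shape do the reacting atoms take on the way? At the saddle point C8, C5, C6 and H6 form a ring of four atoms.

What is new in the products? In isobutene, C6-C5 rises to a double bond, with C5 as a methylene end and C6 bearing the two methyl groups. In acrolein, C8 now bears the former H6 as an aldehyde hydrogen.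

Both barriers are electronic energies in the gas phase, counted from the minimum at the reactant end of the path, on geometries from B3LYP-D3(BJ)/def2-SVP. Between M06-2X/def2-TZVP and ωB97M-V/def2-TZVP this step's barrier moves by +0.6 kcal/mol: from 74.5 kcal/mol to 75.1 kcal/mol. Over 309 steps of the class, computed alike, that change has a median of +0.2 kcal/mol; its middle eight tenths run from -1.6 kcal/mol to +1.3 kcal/mol: this step lies inside that span. In the median the class hardly moves, by +0.2 kcal/mol: what matters is the allowance; what carries over to a next step computed alike is the barrier at M06-2X/def2-TZVP plus the class's median, with an allowance of 1.8 kcal/mol, as an estimate of the barrier at ωB97M-V/def2-TZVP: eight of ten or more of the counted steps lay inside. This step itself: 74.5 kcal/mol at M06-2X/def2-TZVP against 75.1 kcal/mol at ωB97M-V/def2-TZVP, 0.6 kcal/mol apart; with the median added 74.7 kcal/mol, 0.4 kcal/mol apart: within the allowance. The 309 steps counted include this step.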